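`N[C:9](O)=[O:7].C=[C:8]=[C:3](C)C`

The bonds to work through are C8-C9, C3-O7, C3-C8 and C9-O7, in `N[C:9](O)=[O:7].C=[C:8]=[C:3](C)C>>C=[C:8]1[C:9](N)(O)[O:7][C:3]1(C)C`. A carbon-carbon bond forms, a carbon-oxygen bond forms, a carbon-carbon double bond becomes a single bond and a carbon-oxygen double bond becomes a single bond: this pattern the step shares with the other members of its class, steps that start from two molecules, all from a public data set, all recomputed alike. Membership goes by the changing bonds and by which of them share an atom, not by what else the molecules bear; the largest member has 10 non-hydrogen atoms.

One partner is carbamic acid, `N[C:9](O)=[O:7]`: C9 carries an amino group, a hydroxyl group and a double bond to O7, and O7 has no other neighbour. The other partner is an allene, `C=[C:8]=[C:3](C)C`. Its central carbon is C8, which has a double bond to a methylene end on one side and a double bond to C3 on the other. C8 carries no hydrogen, and C3 carries two methyl groups. C8-C9 forms between the central allene carbon and the carbonyl carbon of the acid. C3-O7 forms between the carbon with the two methyl groups and the carbonyl oxygen. C3-C8 drops to a single bond, and C9-O7 drops to a single bond. At the saddle point the reacting atoms form a ring of four atoms. The product, `C=[C:8]1[C:9](N)(O)[O:7][C:3]1(C)C`, holds a new four-membered ring, an oxetane, made of C3, O7, C9 and C8. In it C9 bears the amino and hydroxyl groups on a ring position, C3 bears its two methyl groups, and C8 bears an exocyclic double bond to the methylene end.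

Both barriers are electronic energies in the gas phase, counted from the separated molecules, on geometries from B3LYP-D3(BJ)/def2-SVP. At B3LYP/def2-SVP this step's barrier is 61.4 kcal/mol, at B3LYP-D3(BJ)/def2-SVP 54.0 kcal/mol: a move by -7.4 kcal/mol. The 193 steps of its class computed alike show -5.7 kcal/mol in the median for that change, eight of ten between -7.1 kcal/mol and -4.8 kcal/mol: this step lies under the lower end of that span. The rule to carry over to a next step of this class computed alike: barrier at B3LYP/def2-SVP plus the class's median gives the barrier at B3LYP-D3(BJ)/def2-SVP, within 1.4 kcal/mol for eight of ten or more of the steps counted. If nothing is added, this step's barrier at B3LYP/def2-SVP is 7.4 kcal/mol off the one at B3LYP-D3(BJ)/def2-SVP; once the median is added the distance is 1.7 kcal/mol (the sum: 55.7 kcal/mol): outside the allowance. This step is itself among the 193 steps counted.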